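`COC(=O)O[C:7]1=[C:5](C)[CH2:4]S[CH2:3]1>>COC(=O)O[c:7]1[c:5](C)[cH:4]s[cH:3]1.[H][H]`

`COc1cccc([C:7]2=[C:5](C)[CH2:4]S[CH2:3]2)c1>>COc1cccc(-[c:7]2[c:5](C)[cH:4]s[cH:3]2)c1.[H][H]`

Each of the two reactions drawn here, read from left to right, is a loss of dihydrogen from a five-membered ring (a 1,4-elimination across the ring).

What stays the same in both reactions is the ring and the work done on it. Each starting material is a dihydrothiophene, a five-membered ring of four carbons and one sulfur. The sulfur atom is bonded to two methylene carbons, C3 and C4, and between those lie C5 and C7, joined by the ring's double bond. C5 carries a methyl group in both members.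

One hydrogen comes off each methylene carbon: the H4-C4 bond and the C3-H3 bond break, and the H4-H3 bond forms. In the ring, C4-C5 and C7-C3 each rise to a double bond, and C5-C7 drops to a single bond.

The one change is the group on C7. The methoxycarbonyloxy member has a carbonate there, tied to C7 through an oxygen atom. The 3-methoxyphenyl member has a benzene ring, tied to C7 through a ring carbon, with its methoxy group in the meta position. C7 holds neither departing hydrogen, but it stands directly next to C3, which gives up H3. Each member ends as dihydrogen and a thiophene, with the methyl group on C5 and the member's group on C7.

The energies at both levels rest on the geometries optimised at B3LYP-D3(BJ)/def2-SVP; two barriers that lie 1.0 kcal/mol or less apart count as too close to call; the numbers compared are electronic energies in the gas phase; both members' barriers are counted from the reactant at its lowest located minimum.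

The barriers at B3LYP-D3(BJ)/def2-SVP are 61.9 kcal/mol for the methoxycarbonyloxy member and 59.6 kcal/mol for the 3-methoxyphenyl member; the gap is 2.3 kcal/mol, and the lower barrier is the 3-methoxyphenyl member's.

At B3LYP-D3(BJ)/def2-TZVP one finds a barrier of 62.3 kcal/mol for the methoxycarbonyloxy member and of 59.7 kcal/mol for the 3-methoxyphenyl member: the 3-methoxyphenyl member has the lower barrier, by 2.6 kcal/mol.

With the change of level the methoxycarbonyloxy member's barrier moves by +0.4 kcal/mol and the 3-methoxyphenyl member's by +0.1 kcal/mol; taken as the 3-methoxyphenyl member's barrier less the methoxycarbonyloxy member's, the gap is -2.3 kcal/mol at B3LYP-D3(BJ)/def2-SVP and -2.6 kcal/mol at B3LYP-D3(BJ)/def2-TZVP, a move of 0.3 kcal/mol.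

For the 247 pairs counted in this class, which 215 reactions make up, the same change of level moves a barrier by 0.9 kcal/mol in the median and a pair's gap by 0.1 kcal/mol, sizes without sign; eight of ten gaps move by 0.2 kcal/mol or less; of the 74 pairs whose gap is called at B3LYP-D3(BJ)/def2-SVP, the order at B3LYP-D3(BJ)/def2-TZVP is the same in 70, the reverse in none and too close to call in 4; the class's count takes in this pair too.

Turning to a further pair of the class, carry the gap over from B3LYP-D3(BJ)/def2-SVP to B3LYP-D3(BJ)/def2-TZVP unchanged and allow 0.2 kcal/mol, which covers eight cases of ten; a single barrier is another matter: its median move, 0.9 kcal/mol, is at least twice the gap's, 0.1 kcal/mol; what is counted is what the change of level does to a pair's gap, not the error of either level.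

Here the gap moves by 0.3 kcal/mol, which is beyond the allowance of 0.2 kcal/mol; the pair's order holds: the 3-methoxyphenyl member has the lower barrier at B3LYP-D3(BJ)/def2-SVP and at B3LYP-D3(BJ)/def2-TZVP.

How often such an estimate holds was counted on some computed cases of the class; for further cases it may hold less often.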